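Seeing the structures, the forecaster thought of a formyl group wandering from one carbon to another. The reactant is `C/[C:8](O)=[C:2](\O)[CH:6](O)[CH:4]=O` and the product is `C[C:8](O)([CH:4]=O)/[C:2](O)=[CH:6]\O`. In the drawn structures the formyl carbon C4 sits on C6, which also bears a hydroxyl group and a hydrogen. C6 is joined to C2, and C2 is doubly bonded to C8, the carbon with the methyl group and a hydroxyl group. In the product C4 sits on C8, and the double bond lies between C2 and C6. The changes are these: C8-C4 forms, C6-C4 breaks, C6-C2 rises to a double bond, C2-C8 drops to a single bond.

Now the reasoning toward the guesses. The forecaster pictured a bridged arrangement in which C4 would be partly bonded to C6 and C8 at once. It reasoned that the carbonyl group of the migrating formyl could take up electron density from the alkene during the bridging, and that this should make the shift cheaper than that of a plain alkyl group. The forecaster argued that there would be no catalyst and no charge to help, so the barrier was expected to stay demanding all the same. On the geometry, the forecaster judged the two termini to be electronically alike, each with its own hydroxyl group. It reasoned that hydrogen against methyl would be the only difference between them. The forecaster concluded that the shift should be close to thermoneutral, and that the transition state should therefore be central. Both partial bonds were expected to be long and of similar length, with the forming C8-C4 contact expected to be the longer of the two.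

On to the calculation, geometry to begin with. At the saddle point the reacting atoms C8, C2, C6 and C4 form a ring of four atoms. The optimised structure has C8-C4 measuring 1.81 Å at the transition state, against C8-C4 measuring 1.53 Å at the product end of the path. The blind forecast of 2.16 Å for C8-C4 at the transition state came out 0.35 Å too long. For the bond that is given up, the starting value is C6-C4 measuring 1.52 Å at the reactant end of the path, and the saddle point shows C6-C4 measuring 1.81 Å at the transition state. On this distance, the forecast of 2.02 Å for C6-C4 came out 0.21 Å too long.

Next question: how far has each bond come? A note on terms for later: by bond order is meant the Wiberg bond order in the IAO basis, by charge the IAO charge, at B3LYP-D3(BJ)/def2-SVP. The migrating carbon is held by a bond order of 0.59 for C8-C4 at the transition state and a bond order of 0.60 for C6-C4. The backbone shows a bond order of 1.10 for C6-C2 and a bond order of 1.09 for C2-C8. In terms of progress, C8-C4 stands at 62% of its change in bond order, and C6-C4 stands at 38% of its change in bond order. Averaged, the two forming and breaking bonds have made 50% of their change in bond order on average. As to where the saddle point lies on the path, the blind forecast that the transition state would be central holds: this is a central transition state.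

Last, the energies. Convention for these notes: the level is M06-2X/def2-TZVP//B3LYP-D3(BJ)/def2-SVP in the gas phase and the energies are given in electronic energy, unless something else is named; a barrier is counted from the minimum at the reactant end of the path. From end to end the calculation gives a reaction energy in electronic energy between the minima at the two ends of the path at M06-2X/def2-TZVP//B3LYP-D3(BJ)/def2-SVP in the gas phase that comes to 1.3 kcal/mol. The climb to the four-membered ring comes out as a barrier in electronic energy above the minimum at the reactant end of the path at M06-2X/def2-TZVP//B3LYP-D3(BJ)/def2-SVP in the gas phase that comes to 47.6 kcal/mol. For this height, the blind forecast of 33.0 kcal/mol for the barrier in electronic energy above the minimum at the reactant end of the path at M06-2X/def2-TZVP//B3LYP-D3(BJ)/def2-SVP in the gas phase came out 14.6 kcal/mol too low.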